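Put the two substrates side by side and read what sits around the reacting atoms. The propanoyl member reacts as drawn here: `CCC(=O)[C:3](=[CH2:1])[CH2:5][N+:6](C)(C)[O-:7]>>CCC(=O)[C:3]([CH2:1][O:7][N:6](C)C)=[CH2:5]`. O7 hangs on the positively charged N6, which also carries two methyl groups. N6 is attached to the methylene carbon C5, C5 is attached to C3, and C3 is doubly bonded to the methylene end C1. As drawn, C1-O7 forms, C5-N6 breaks, C1-C3 drops to a single bond, and C3-C5 rises to a double bond. The methoxy member, `[CH2:1]=[C:3]([CH2:5][N+:6](C)(C)[O-:7])OC`, has the same carbon frame and the same nitrogen end. The one change is the group on C3: a propanoyl group in one substrate, a methoxy group in the other. C3 is the middle carbon of the three, next to both C1 and C5.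

The forecaster pictured O7 as the nucleophilic end and C1 as the electrophilic end of the new bond. The forecaster reasoned that the methoxy group would push electron density onto C1 and leave that carbon reluctant to accept the oxygen. It expected the propanoyl group to do the opposite. It thought that C1 would be electrophilic in that member and that charge developing at C3 would spread onto the carbonyl oxygen. The forecaster concluded that the propanoyl member would have the lower barrier by a clear margin.

Unless something else is named, an energy here is an electronic energy at ωB97M-V/def2-TZVP on geometries from B3LYP-D3(BJ)/def2-SVP in the gas phase and a barrier is counted from the reactant at its lowest located minimum. For the order of the two members, the blind forecast that the propanoyl member would have the lower barrier holds: the barrier in electronic energy above the reactant at its lowest located minimum at ωB97M-V/def2-TZVP//B3LYP-D3(BJ)/def2-SVP in the gas phase for the methoxy member, 27.7 kcal/mol, is higher than that for the propanoyl member, 17.3 kcal/mol. The blind forecast of 4.0 kcal/mol for the gap by which the propanoyl member would lie below the other, both barriers taken in electronic energy above the reactant at its lowest located minimum at ωB97M-V/def2-TZVP//B3LYP-D3(BJ)/def2-SVP in the gas phase, came out 6.4 kcal/mol too small. Member against member, the barrier in electronic energy above the reactant at its lowest located minimum at ωB97M-V/def2-TZVP//B3LYP-D3(BJ)/def2-SVP in the gas phase of the methoxy member lies 10.4 kcal/mol above that of the propanoyl member.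

What do the two transition states look like, bond by bond? The charges are IAO charges and the bond orders are of Wiberg's kind, in the IAO basis, at B3LYP-D3(BJ)/def2-SVP. The transition state is central in both members. The varied group stands next to C1. The next bond to ask about is C1-O7, the new one. Here the share of its change in bond order that C1-O7 has made at the transition state of the methoxy member, 34%, is smaller than that at the transition state of the propanoyl member, 41%. C5 stands next to the varied group as well. The bond to ask about there is C5-N6, the one that breaks. The share of its change in bond order that C5-N6 has made at the transition state of the propanoyl member, 45%, is smaller than that at the transition state of the methoxy member, 70%. Now each member on its own terms: at the transition state of the propanoyl member, C5-N6 and C1-O7 are about equally far along, and at the transition state of the methoxy member, C5-N6 is further along than C1-O7.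

The charges come next, starting with the two end carbons. The charge on C1 at the transition state of the propanoyl member, -0.13 e, is more positive than that at the transition state of the methoxy member, -0.26 e, and the charge on C5 at the transition state of the methoxy member, -0.30 e, is more negative than that at the transition state of the propanoyl member, -0.19 e. On the oxygen and the nitrogen, the charge on O7 at the transition state of the propanoyl member, -0.48 e, is more negative than that at the transition state of the methoxy member, -0.44 e, and the charge on N6 at the transition state of the methoxy member, 0.14 e, is more negative than that at the transition state of the propanoyl member, 0.17 e.

The step ends at `C=C(CON(C)C)C(=O)CC` for the propanoyl member and at `C=C(CON(C)C)OC` for the methoxy member. Between the two ends of the step, the reaction energy in electronic energy between the reactant and the product, each at its lowest located minimum at ωB97M-V/def2-TZVP//B3LYP-D3(BJ)/def2-SVP in the gas phase for the methoxy member, -12.3 kcal/mol, is lower than that for the propanoyl member, -10.6 kcal/mol. The method that supplied the geometries has its own barriers as well. The barrier in electronic energy above the reactant at its lowest located minimum at B3LYP-D3(BJ)/def2-SVP in the gas phase for the propanoyl member, 10.0 kcal/mol, is lower than that for the methoxy member, 15.0 kcal/mol.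

Does the share of change made by C5-N6 go along with the barrier here?

In this pair the lower barrier in electronic energy above the reactant at its lowest located minimum at ωB97M-V/def2-TZVP//B3LYP-D3(BJ)/def2-SVP in the gas phase goes with the smaller share of its change in bond order that C5-N6 has made at the transition state.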